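`CC(C)/[CH:1]=[CH:3]/[CH2:7][O:2][C:5]#[N:8]>>CC(C)[C@@H:1]([CH:3]=[CH2:7])[N:8]=[C:5]=[O:2]`

`COC/[CH:1]=[CH:3]/[CH2:7][O:2][C:5]#[N:8]>>COC[C@H:1]([CH:3]=[CH2:7])[N:8]=[C:5]=[O:2]`

Each of the two reactions drawn here, read from left to right, is a [3,3]-sigmatropic rearrangement of an allylic cyanate or thiocyanate to an isocyanate or isothiocyanate.

Both molecules share one working part, an allylic cyanate: C7 is a methylene carbon joined to O2, O2 is joined to the cyano carbon C5, and C5 is triple-bonded to N8. At the other side, C7 is attached to C3, which is double-bonded to C1. In the isopropyl member and the methoxymethyl member alike, the new bond N8-C1 forms and O2-C7 breaks. C3-C1 drops to a single bond, C7-C3 rises to a double bond, C5-O2 rises to a double bond, and N8-C5 goes from triple to double. The one group that differs sits on C1, the atom that takes the new bond: isopropyl in the isopropyl member, methoxymethyl in the methoxymethyl member. The products are isocyanates, with N8, that group and a vinyl group, made of C3 and C7, all on C1.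

No lower barrier is named where the two lie within 1.0 kcal/mol; one set of geometries, from B3LYP-D3(BJ)/def2-SVP, serves both kinds of energy, and the harmonic frequencies come from there too; for either member a barrier is the height above the reactant at its lowest located minimum; the numbers compared are barriers at B3LYP-D3(BJ)/def2-SVP in the gas phase; a free energy here means 298.15 K and an ideal gas at 1 atm for every molecule.

In electronic energy one finds a barrier of 13.1 kcal/mol for the isopropyl member and of 14.8 kcal/mol for the methoxymethyl member; between the two lies a gap of 1.7 kcal/mol, the isopropyl member being the lower.

In free energy the calculation gives 13.2 kcal/mol for the isopropyl member and 13.8 kcal/mol for the methoxymethyl member; the gap, 0.6 kcal/mol, is too close to call.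

The change from electronic energy to free energy moves the isopropyl member's barrier by +0.1 kcal/mol and the methoxymethyl member's by -1.0 kcal/mol: the gap (the methoxymethyl member's barrier less the isopropyl member's) goes from +1.7 kcal/mol to +0.6 kcal/mol and so moves by 1.1 kcal/mol.

Taking the counted pairs of the class together, 206 pairs of 148 reactions, the same change of the kind of energy moves a barrier by 0.6 kcal/mol in the median and a pair's gap by 0.4 kcal/mol, sizes without sign; eight of ten gaps move by 1.1 kcal/mol or less; the order that is called in electronic energy, in 141 pairs, stands in free energy in 125, is turned round in none and is too close to call in 16; the count takes in this pair too.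

Where a further pair of the class comes in, take the gap in electronic energy as the estimate of the gap in free energy, usually to within 1.1 kcal/mol; a barrier by itself moves by 0.6 kcal/mol in the median, more than a gap (0.4 kcal/mol) but less than twice as far; how true the harmonic treatment is lies outside these numbers.

With 1.1 kcal/mol, the move of this pair's gap lies within the allowance of 1.1 kcal/mol; and the order that is called in electronic energy cannot be called in free energy.

How often such an estimate holds was counted on some computed cases of the class; for further cases it may hold less often.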